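How far along its path does the saddle point of this ring closure lie, and does it stand with the other steps of its class?

Start at the reactant end of the path, with every bond still as drawn. The step, with its reacting atoms labelled, runs `CC(=O)O/[C:6]([CH:4]=[CH2:3])=[CH:2]/[C:7](C)=[C:9]=O>>CC(=O)O[C:6]1=[CH:4][CH2:3][C:9](=O)[C:7](C)=[CH:2]1`. As drawn, from left to right, this step is a six-electron ring closure of a dienylketene to a cyclohexa-2,4-dienone.

At this end the molecule is the open chain `CC(=O)O/[C:6]([CH:4]=[CH2:3])=[CH:2]/[C:7](C)=[C:9]=O`. Walk along it from the methylene end. C3 carries two hydrogens and is joined by a double bond to C4. C4 carries one hydrogen and is joined by a single bond to C6. C6 bears the acetoxy group through that group's oxygen, and a double bond joins it to C2. C2 carries one hydrogen and is joined by a single bond to C7. C7 bears a methyl group and is joined by a double bond to C9, and C9 in turn is joined by a double bond to oxygen. C7, C9 and that oxygen make up the ketene end of the chain. So six carbons stand in a row, with C3 at one end and C9 at the other, and three carbon-carbon double bonds run along them.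

The drawing fixes what has to change. One bond forms: C9-C3 joins the two ends of the chain, so a ring closes. Nothing breaks outright. The remaining changes are shifts within the chain. C9-C7 drops to a single bond. C2-C6 drops to a single bond. C4-C3 drops to a single bond. C7-C2 rises to a double bond. C6-C4 rises to a double bond.

The other end of the path is `CC(=O)O[C:6]1=[CH:4][CH2:3][C:9](=O)[C:7](C)=[CH:2]1`. This product is a six-membered ring made of carbon alone. Going round it, one meets C6, C4, C3, C9, C7 and C2, and then C6 again. C9 is now a ketone carbon, and its oxygen has stayed on it throughout. C3 keeps its two hydrogens and now sits between C4 and C9. The methyl group stays on C7, next to the ketone carbon. The acetoxy group stays on C6, which now carries a double bond to C4. The two atoms of the new bond bear no substituent at all beyond these hydrogens and that oxygen. The methyl group and the acetoxy group sit one and two atoms away from them.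

Counted from the minimum at the reactant end of the path, the energies are electronic, at B3LYP-D3(BJ)/def2-SVP in the gas phase; how far a bond has come is measured by the share made of its change in Wiberg bond order from end to end of the path. 6.5 kcal/mol is the barrier, -34.9 kcal/mol the reaction energy. The saddle point has C9-C3 at 2.25 Å (bond order 0.26). The 176 steps of its class, computed alike, have a median of 26% for how far the forming bond has come at the saddle point, and eight of ten lie between 24% and 29%; here it is 25%: this step lies at the lower edge of that span, within a point of its end. Of these steps the half with a reaction energy of -29.4 kcal/mol or under has its saddle points at a median of 25%, the other half at 28%: in this class the bonds have come less far at the saddle points of the more downhill steps; this step is of the more downhill half. Three classes computed alike, in the order of their median reaction energies, each with that median and with the median of how far the bonds have come at its saddle points: 63 steps of the kind a 1,3-dipolar cycloaddition of a nitrile imine to a nitrile: -79.2 kcal/mol, 17%; this step's own class, 176 steps: -29.4 kcal/mol, 26%; 81 steps of the kind a 1,5-electrocyclisation of a vinyldiazo compound to a 3H-pyrazole: -4.2 kcal/mol, 41%. A next step of this step's class has 3 points to allow for around the class's median: eight of ten or more of its steps keep within that; less far the more downhill that next step is. At the more reliable ωB97M-V/def2-TZVP the median reaction energy for the 1,5-electrocyclisation of a vinyldiazo compound to a 3H-pyrazole would be about -11 kcal/mol in place of -4.2 kcal/mol.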